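`CS[C:8](=[S:6])[O:2][c:4]1ccc(-c2ccc(Cl)cc2)cc1`

Four atoms carry the change in this molecule. C8 bears a methylsulfanyl group, a double bond to S6 and a single bond to O2. O2 is also bonded to C4, a carbon of a benzene ring, and the para position of that ring bears a second benzene ring with a chlorine atom on it. S6 is bonded to C8 alone. The reaction as drawn is `CS[C:8](=[S:6])[O:2][c:4]1ccc(-c2ccc(Cl)cc2)cc1>>CS[C:8]([S:6][c:4]1ccc(-c2ccc(Cl)cc2)cc1)=[O:2]`. As drawn, from left to right, this step is a 1,3 shift of an aryl group from oxygen to sulfur in O-aryl thiono compounds. O2 and S6 are both bonded to C8, so C4 has to pass from one end of the unit of O2, C8 and S6 to the other. C4-S6 forms and C4-O2 breaks. O2-C8 rises to a double bond and C8-S6 drops to a single bond. The methylsulfanyl group stays on C8, and the two rings travel with C4.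

Several questions are open. How high is the saddle point that links the two ends? From which minimum is its height counted? What happens to that height when the same structures are taken to other levels? And where does the step end, measured from its start?

Throughout, energies are given in electronic energy at ωB97M-V/def2-TZVP//B3LYP-D3(BJ)/def2-SVP in the gas phase and a barrier is counted from the reactant at its lowest located minimum, unless something else is named. The saddle point of this step carries a barrier of 41.7 kcal/mol in electronic energy above the reactant at its lowest located minimum at ωB97M-V/def2-TZVP//B3LYP-D3(BJ)/def2-SVP in the gas phase.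

Now the starting point of the count. The reactant is one molecule, so the count begins at a minimum of that molecule. The minimum at the reactant end of the path is a starting point of its own, and from there the saddle point carries a barrier of 41.7 kcal/mol in electronic energy above the minimum at the reactant end of the path at ωB97M-V/def2-TZVP//B3LYP-D3(BJ)/def2-SVP in the gas phase.

The level of theory comes next. Keeping the structures of the saddle point and of the minima on both sides as B3LYP-D3(BJ)/def2-SVP gave them, the barrier in electronic energy above the reactant at its lowest located minimum in the gas phase is 40.1 kcal/mol at B3LYP-D3(BJ)/def2-SVP, 39.3 kcal/mol at B3LYP-D3(BJ)/6-31G(d), 41.0 kcal/mol at PBE0-D3(BJ)/def2-SVP, 44.3 kcal/mol at ωB97X-D/def2-SVP and 41.7 kcal/mol at ωB97M-V/def2-TZVP. Three of these levels can then be held, one at a time, against the level of the geometry. For the first pair, set against B3LYP-D3(BJ)/def2-SVP, B3LYP-D3(BJ)/6-31G(d)//B3LYP-D3(BJ)/def2-SVP moves the barrier, counted from the reactant at its lowest located minimum, by 0.8 kcal/mol: the two values count as about the same; both barriers are in electronic energy in the gas phase. For the second pair, set against B3LYP-D3(BJ)/def2-SVP, PBE0-D3(BJ)/def2-SVP//B3LYP-D3(BJ)/def2-SVP moves the barrier, counted from the reactant at its lowest located minimum, by 0.9 kcal/mol: the two values count as about the same; both barriers are in electronic energy in the gas phase. For the third pair, set against B3LYP-D3(BJ)/def2-SVP, ωB97X-D/def2-SVP//B3LYP-D3(BJ)/def2-SVP raises the barrier, counted from the reactant at its lowest located minimum, by 4.2 kcal/mol; both barriers are in electronic energy in the gas phase.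

The path ends at the product, with C4 on S6 and O2 doubly bonded to C8. The step has a reaction energy of -13.4 kcal/mol in electronic energy between the minima at the two ends of the path at B3LYP-D3(BJ)/def2-SVP in the gas phase. The step shows a reaction energy of -14.8 kcal/mol in electronic energy between the minima at the two ends of the path at ωB97M-V/def2-TZVP//B3LYP-D3(BJ)/def2-SVP in the gas phase.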